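Two bonds have to be made in `Cl[C:3]#[N+:7][N-:4]c1ccccc1.N#CC[CH:2]=[CH2:1]>>N#CC[C@H:2]1[C:3](Cl)=[N:7][N:4](c2ccccc2)[CH2:1]1`: C3-C2 and N4-C1; none has to be broken. The step drawn here, read from left to right, is a 1,3-dipolar cycloaddition of a nitrile imine to an alkene. The nitrile imine `Cl[C:3]#[N+:7][N-:4]c1ccccc1` reacts through a chain of three atoms, C3, N7 and N4. C3 carries a chlorine atom and is joined by a triple bond to N7, which bears the formal positive charge. N7 is singly bonded to N4, which bears the formal negative charge and carries a phenyl ring, so the molecule as a whole is neutral. The alkene `N#CC[CH:2]=[CH2:1]` has its double bond between C2 and C1. C1 is a methylene end with two hydrogens. C2 carries one hydrogen and a cyanomethyl group, a methylene carbon that links it to the cyano group. The two ends of the chain in the nitrile imine meet the two alkene carbons in a definite pairing: C3 bonds to C2, the carbon with the cyanomethyl group, and N4 bonds to C1, the methylene end. C2-C1 drops to a single bond, and the carbon-nitrogen triple bond of the nitrile imine is drawn as a double bond in the product, where both formal charges are gone. The product `N#CC[C@H:2]1[C:3](Cl)=[N:7][N:4](c2ccccc2)[CH2:1]1` contains a new five-membered ring of three carbons and two nitrogens. In it, C3 bears the chlorine atom, N4 bears the phenyl ring, and C2 bears the cyanomethyl group and one hydrogen, as the one stereocentre drawn.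

Geometries from B3LYP-D3(BJ)/def2-SVP; on them electronic energies in the gas phase, barriers from the complex of the two partners. The barriers here count from the complex to which the two molecules first bind: at B3LYP-D3(BJ)/def2-SVP it lies 8.2 kcal/mol below them, and from them the barrier would read -2.2 kcal/mol, a negative number. One caution: in a basis of this size each partner borrows the other's basis functions once the two are close, which lowers the complex and the transition state by a few kcal/mol against the separated molecules (basis-set superposition). +1.2 kcal/mol: by so much this step's barrier moves from B3LYP-D3(BJ)/def2-SVP, 6.0 kcal/mol, to B3LYP-D3(BJ)/def2-TZVP, 7.2 kcal/mol. Among the 285 steps of its class computed alike the median move is +0.7 kcal/mol; between +0.1 kcal/mol and +1.5 kcal/mol lie eight of ten: this step lies inside that span. Add the class's median to a barrier at B3LYP-D3(BJ)/def2-SVP: in eight of ten or more of these steps the sum lay within 0.8 kcal/mol of the barrier at B3LYP-D3(BJ)/def2-TZVP; on a next step of the class allow for as much. For this step too the sum came within the allowance: 6.7 kcal/mol, 0.5 kcal/mol from its barrier at B3LYP-D3(BJ)/def2-TZVP; without the median added the miss is 1.2 kcal/mol; this step is one of the 285 steps counted.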